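`[CH:8]#[N+:5][NH-:2].c1ccc([C:1]#[CH:4])nc1`

Two bonds have to be made here: C8-C4 forms and N2-C1 forms. I start from that and keep the list in view.

The partners are `[CH:8]#[N+:5][NH-:2]` and `c1ccc([C:1]#[CH:4])nc1`. The one I wrote down at the start is a chain of three heavy atoms, C8, N5, N2, drawn with a positive formal charge on N5 and a negative one on N2. The other carries a terminal alkyne on a pyridine ring. C1 is the alkyne carbon attached to the ring, and C4 is the terminal carbon with its hydrogen. The product is `c1ccc(-[c:1]2[nH:2][n:5][cH:8][cH:4]2)nc1`. I trace its new ring: C1, N2, N5, C8, C4, back to C1. Five atoms. N2 keeps its hydrogen and ends up next to the pyridyl-bearing carbon.

Inside the old frameworks the drawings change too. C8-N5 is drawn triple in the chain. C4-C1 is drawn triple in the alkyne. Neither is drawn triple in the product ring. No bond is cut outright.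

Now my questions. Where on the path does the transition state lie? How far have the two new bonds come there, one against the other? How high is the barrier? Does the path have one stage or several?

I need conventions before any number. For the energies, the level is B3LYP-D3(BJ)/def2-SVP in the gas phase and the energies are given in electronic energy, unless something else is named; a barrier is counted from the complex of the two partners. For the bonding measures, charges are IAO charges and bond orders are Wiberg bond orders in the IAO basis.

I begin at the reactant end and look for the saddle point. In the calculation, the transition state comes at 23% of the stretch of the path in which the bonds change. The reacting atoms form a ring of five atoms there. Judged by how far the bond changes have come, the transition state is early.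

I want the two open ends of that ring, the gap at C8 and C4 and the gap at N2 and C1. The point of the path I take for this: 26% into the stretch of the path in which the bonds change, the electronic energy at B3LYP-D3(BJ)/def2-SVP in the gas phase stands at 13.8 kcal/mol above the complex of the two partners; C8-C4 is 2.30 Å long (bond order 0.30), N2-C1 is 2.33 Å long (0.23).

What about the two new bonds relative to each other at the saddle point? The computed bond orders say that C8-C4 and N2-C1 are about equally far along at the transition state.

Next the height. The optimised structures give a barrier of 14.0 kcal/mol in electronic energy above the complex of the two partners at B3LYP-D3(BJ)/def2-SVP in the gas phase. A single-point energy on the same geometries yields a barrier of 14.0 kcal/mol in electronic energy above the complex of the two partners at ωB97M-V/def2-TZVP//B3LYP-D3(BJ)/def2-SVP in the gas phase.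

Is there a stop on the way to the product? As for the profile, the path runs in one stage.

I move on to the middle of the stretch and ask where each new bond passes its midpoint. For the carbon-carbon contact, C8-C4 reaches half of its change at 50% of the stretch of the path in which the bonds change. For the nitrogen-carbon contact, N2-C1 reaches half of its change at 54% of that stretch.

What remains is the product end. I look at the same two distances and at the energy once the ring is closed: 99% into the stretch of the path in which the bonds change, the electronic energy at B3LYP-D3(BJ)/def2-SVP in the gas phase stands at 89.8 kcal/mol below the complex of the two partners; C8-C4 is 1.45 Å long (bond order 1.29), N2-C1 is 1.44 Å long (1.18).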